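`C/[N+:2]([O-:6])=[CH:3]/c1ccc(F)cc1.C[C:8]#[C:9]Br`

Notes to self on this step. Start from the ring: the reacting atoms form a ring of five, with O6, N2 and C3 from one molecule and C8 and C9 from the other. The reaction as drawn: `C/[N+:2]([O-:6])=[CH:3]/c1ccc(F)cc1.C[C:8]#[C:9]Br>>C[N:2]1[O:6][C:8](C)=[C:9](Br)[C@H:3]1c1ccc(F)cc1`. As drawn, from left to right, this step is a 1,3-dipolar cycloaddition of a nitrone to an alkyne.

Left-hand partner, atom by atom: N2 carries a methyl group and the formal positive charge, O6 carries the formal negative charge, and C3 bears one hydrogen and a para-fluorophenyl group. Right-hand partner: C8 bears a methyl group, C9 bears the bromine, and C9-C8 is drawn as a triple bond. Two bonds form, C3-C9 and O6-C8. That joins the bromine-bearing carbon to the carbon with the aryl group, and the methyl-bearing carbon to the oxygen. Keep the ends of the left-hand chain in view: C3 and O6 are the two atoms that gain a new bond, and C9 and C8 are their partners. C3-N2 drops to a single bond. C9-C8 is drawn as a double bond in the ring on the right. N2-O6 is drawn as a single bond on both sides. In the drawn ring, N2 and O6 carry no formal charge, and C3 is a stereocentre.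

Two conventions for these notes. What follows is electronic energy at B3LYP-D3(BJ)/def2-SVP in the gas phase, with each barrier counted from the complex of the two partners, wherever nothing else is named. By bond order is meant the Wiberg bond order in the IAO basis.

How far apart are C3 and C9, and O6 and C8, at the opening of the stretch where the bonds change? 1% of the way along the stretch of the path in which the bonds change, the electronic energy at B3LYP-D3(BJ)/def2-SVP in the gas phase lies 9.7 kcal/mol above the complex of the two partners; C3-C9 measures 2.70 Å (bond order 0.05), O6-C8 measures 2.49 Å (0.06).

Where does the transition state lie? The transition state lies at 40% of the stretch of the path in which the bonds change. Judged by how far the bond changes have come at the transition state, 30% on average (under 40% early, over 60% late), the transition state is early; the per cent of the stretch says where it lies on the way, which is another measure.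

How high is that transition state? The calculation has a barrier that comes to 18.6 kcal/mol above the complex of the two partners, in electronic energy at B3LYP-D3(BJ)/def2-SVP in the gas phase. Beside it stands a barrier that comes to 20.9 kcal/mol above the complex of the two partners, in electronic energy at ωB97M-V/def2-TZVP//B3LYP-D3(BJ)/def2-SVP in the gas phase. The path has a single stage.

What do C3-C9 and O6-C8 look like near the close of the stretch? 99% of the way along the stretch of the path in which the bonds change, the electronic energy at B3LYP-D3(BJ)/def2-SVP in the gas phase lies 26.6 kcal/mol below the complex of the two partners; C3-C9 measures 1.57 Å (bond order 0.94), O6-C8 measures 1.45 Å (0.97). At 99% of that stretch the path is not yet at its end: the energy there lies 13.2 kcal/mol above the minimum at the product end of the path. The step has a -39.8 kcal/mol reaction energy between the minima at the two ends of the path, in electronic energy at B3LYP-D3(BJ)/def2-SVP in the gas phase.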